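In `O=[C:8]1[CH2:2]/[C:9](=C/c2ccncc2)[O:3]1>>O=[C:8]=[CH2:2].C(c1ccncc1)=[C:9]=[O:3]`, the bonds that have to break are C2-C9 and C8-O3, and no bond has to be made between atoms that stood apart. C2-C8 rises to a double bond and O3-C9 rises to a double bond. The reactant is a lactone with a ring of four atoms. Its ring runs from the carbonyl carbon C8 to the methylene carbon C2, on to C9, and through the ring oxygen O3 back to C8. The carbonyl oxygen stands on C8, two hydrogens stand on C2, and C9 carries an exocyclic double bond. The outer carbon of that double bond bears one hydrogen and a pyridine ring, attached at the ring position opposite the nitrogen. This places the pyridine ring one carbon away from C9. The products are two ketenes. In ketene itself, C8 now bears C2 and its oxygen, each through a double bond. In the pyridine-substituted ketene, C9 now bears O3 and the outer carbon, each through a double bond.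

The numbers of 54 reactions of our own computing, each, as drawn, a [2+2] cycloreversion of a 4-alkylidene beta-lactone to two ketenes, stand together on a card (a summary in numbers, counted over reactions of one class) of this reaction's class; these reactions all start from a beta-lactone with no group at position 3 and an exocyclic double bond at position 4 whose outer carbon bears either one group or methyl and a second group, a 4-isopropylidene beta-lactone with one group at position 3, or a 4-methylene beta-lactone with methyl and a second group at position 3. A barrier counts from the minimum at the reactant end of the path; all energies are electronic, at ωB97M-V/def2-TZVP//B3LYP-D3(BJ)/def2-SVP in the gas phase. The barriers on the card centre on a median of 49.7 kcal/mol and, for eight of ten, stay between 45.1 kcal/mol and 54.1 kcal/mol. With each member left out in turn, the median of the others misses its barrier by 2.6 kcal/mol on the mean and comes within two kcal/mol for 52% of them. Left out in its turn, this reaction is given 49.7 kcal/mol. Computed for this reaction itself, the barrier is 44.9 kcal/mol. This barrier lies under the lower end of the span in which eight of ten of the card's barriers lie. The estimate missed by 4.8 kcal/mol, too high; that is larger than the card's mean error of 2.6 kcal/mol. At the saddle point, for C2-C9 the card's middle eight tenths run from 1.61 Å to 1.77 Å, the card's estimate is 1.65 Å, the calculated length 1.62 Å; for C8-O3 the card's middle eight tenths run from 2.32 Å to 2.46 Å, the card's estimate is 2.42 Å, the calculated length 2.38 Å.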